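Let us put `[H]/N=[CH:8]/[CH:1](C)[C:9](=[O:3])[N:4](C)O` on the board and read what sits where. C1 is the central carbon: it carries a methyl group, the imine carbon C8 on one side and the carbonyl carbon C9 on the other. C9 bears the oxygen O3 and is bonded to the nitrogen N4, and N4 carries a methyl group and a hydroxyl group. C8 is doubly bonded to its own nitrogen, which has one hydrogen. On the product side we write `C[CH:1]=[C:9]=[O:3]` and `[H]/N=[CH:8]/[N:4](C)O`. So the imine carbon has to change hands. N4-C8 forms. C1-C8 breaks, and N4-C9 breaks as well. C1-C9 rises to a double bond, and what remains of that end leaves as the ketene. The atoms C8, C1, C9 and N4 form a ring of four at the transition state, with O3 outside it.

What would one say with the structures alone? The forecaster reasoned that the lone pair on N4 is the nucleophile and that the imine carbon C8 is the electrophile. It reasoned that the hydroxyl group on N4 makes that lone pair more available. The forecaster therefore expected N4-C8 to shorten ahead of C1-C8, with the two cleavages expected to come afterwards. The path would then run in two stages through a single saddle point. The forecaster pictured that saddle point as a compromise between the two ends, and it guessed a central position. For the height, the forecaster argued that the small ring, the amide bond to be cut and the ketene to be made should all add cost. It thought that the push from the nitrogen lone pair and the conjugation kept in the second product would take some of that cost back.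

Now we walk the path. Two conventions before we start: what follows is electronic energy at B3LYP-D3(BJ)/def2-SVP in the gas phase wherever nothing else is named, with each barrier counted from the minimum at the reactant end of the path, and the bond orders are of Wiberg's kind, in the IAO basis.

We begin at the reactant end and look at the distance across the ring from N4 to C8, next to the two bonds that are to go: at 1% of the stretch of the path in which the bonds change the electronic energy at B3LYP-D3(BJ)/def2-SVP in the gas phase is 20.8 kcal/mol above the minimum at the reactant end of the path, with N4-C8 at 2.44 Å (bond order 0.04), C1-C8 at 1.53 Å (0.97), N4-C9 at 1.39 Å (1.12).

Where is the top? In the calculation, the transition state comes at 36% of the stretch of the path in which the bonds change. The blind forecast that the transition state would be central holds: judged by how far the bond changes have come, the transition state is central. The climb to that point comes out as a 67.7 kcal/mol barrier in electronic energy above the minimum at the reactant end of the path at B3LYP-D3(BJ)/def2-SVP in the gas phase. A single-point energy on the same geometry gives a 67.9 kcal/mol barrier in electronic energy above the minimum at the reactant end of the path at ωB97M-V/def2-TZVP//B3LYP-D3(BJ)/def2-SVP in the gas phase. On the height, then: the blind forecast of 44.0 kcal/mol for the barrier in electronic energy above the minimum at the reactant end of the path at B3LYP-D3(BJ)/def2-SVP in the gas phase came out 23.7 kcal/mol too low.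

Next we ask where along the way each bond passes its midpoint. For the new bond, N4-C8 reaches half of its change at 34% of the stretch of the path in which the bonds change; for the bond from the imine carbon to the central carbon, C1-C8 reaches half of its change at 37% of that stretch. For the amide bond, N4-C9 reaches half of its change at 55% of that stretch. As to the sequence, the blind forecast that N4-C8 would change before C1-C8 along the path does not hold: along the path N4-C8 and C1-C8 change together. The forecast that the path would run in two stages does not hold: the path runs in one stage.

What is left to look at is the product end, where we check the same three distances once more: at 100% of the stretch of the path in which the bonds change the electronic energy at B3LYP-D3(BJ)/def2-SVP in the gas phase is 30.0 kcal/mol above the minimum at the reactant end of the path, with N4-C8 at 1.40 Å (bond order 1.10), C1-C8 at 3.46 Å (0.00), N4-C9 at 2.40 Å (0.13).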